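`C[n:1]1[n:6][c:5](-c2ccc(F)cc2)[o:7][c:8]1=O`

Left side, as drawn: a methyl group sits on N1, a para-fluorophenyl group sits on C5, and C8 carries a carbonyl oxygen outside the ring. The reaction: `C[n:1]1[n:6][c:5](-c2ccc(F)cc2)[o:7][c:8]1=O>>C[N-:1][N+:6]#[C:5]c1ccc(F)cc1.O=[C:8]=[O:7]`. The step drawn here, read from left to right, is a loss of carbon dioxide from a 1,3,4-oxadiazol-2(3H)-one to a nitrile imine.

The reactant is one neutral molecule with a five-membered heterocycle at its core. Its ring runs N1, N6, C5, O7, C8 and back to N1, and N6 and C5 share a double bond. O7 is the ring oxygen, bridging C5 and C8, and C8 is also bonded to N1.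

The right side holds two separate molecules. One is the nitrile imine, an open chain with a formal negative charge on N1 and a formal positive charge on N6. C5 is triple-bonded to N6 there. N1 has two bonds drawn, to the methyl carbon and to N6, and C5 has two neighbours, N6 and the aryl carbon. The other molecule is carbon dioxide: C8 stands between O7 and the carbonyl oxygen, with a double bond to each.

Two bonds break, C5-O7 and N1-C8. No bond forms between atoms that were unbonded on the left. C8-O7 rises to a double bond.

A reaction energy is the difference between the separate, relaxed molecules of the two sides; electronic energies in the gas phase are used throughout; the two levels differ in how the energy is computed, not in the structures: the geometries are those of B3LYP-D3(BJ)/def2-SVP. The reaction energy of this step is 45.5 kcal/mol at B3LYP/def2-SVP, 49.9 kcal/mol at B3LYP-D3(BJ)/def2-SVP: a shift of +4.4 kcal/mol. Among the 111 steps counted for this class, the median shift is +4.6 kcal/mol, with eight of ten between +3.9 kcal/mol and +5.1 kcal/mol; this step, one of those counted, lies inside that span. As to a further step of the class, its reaction energy at B3LYP/def2-SVP plus 4.6 kcal/mol stands for the one at B3LYP-D3(BJ)/def2-SVP; 0.7 kcal/mol is the margin, as far as that span reaches from the median; what the margin covers is the shift's spread among the counted steps, not the error of either level. Worked on this step, 45.5 kcal/mol plus 4.6 kcal/mol makes 50.1 kcal/mol; the calculation at B3LYP-D3(BJ)/def2-SVP has 49.9 kcal/mol, 0.2 kcal/mol away, inside the margin.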